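In `[CH2:5]=[CH:7][C:1](=[O:4])[O:9]C` a methyl ester group hangs on a vinyl group: the acyl carbon C1 bears the carbonyl oxygen O4 and the methoxy oxygen O9, and it is joined through C7 to the terminal methylene carbon C5. The step written as `C[O:9][C:1](=[O:4])[CH:7]=[CH2:5]>>C[O:9][CH2:5][CH:7]=[C:1]=[O:4]` moves the methoxy group along this chain. The C5-O9 bond forms, the O9-C1 bond breaks, and a ketene with an ether arm results, `C[O:9][CH2:5][CH:7]=[C:1]=[O:4]`. At the transition state O9, C1, C7 and C5 make up a four-membered ring, while O4 stays outside it. The second member, `[CH2:5]=[C:7](N)[C:1](=[O:4])[O:9]C`, differs in one place only: C7 carries an amino group where the parent has hydrogen. C7 itself takes no part in the forming or the breaking bond, but it is the direct neighbour of both carbon atoms that do.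

The forecaster pictured the three carbon atoms at the saddle point as an allyl-like unit with positive character at its two ends. It reasoned that a nitrogen lone pair on the middle carbon could give those ends only weak support. The forecaster mistakenly thought that the amino group would instead stabilise the starting ester through conjugation with the carbonyl group, and that this conjugation would be lost on the way to the saddle point; in fact the nitrogen lone pair delocalises into the C5-C7 double bond, not into the carbonyl group. From a stabilised reactant without a matching gain at the top, the forecaster expected the hydrogen member to have the lower barrier, with a moderate gap between the two.

For what follows, energies are given in electronic energy at ωB97M-V/def2-TZVP//B3LYP-D3(BJ)/def2-SVP in the gas phase, unless something else is named, and a barrier is counted from the minimum at the reactant end of the path. On the order of the two barriers, the blind forecast that the hydrogen member would have the lower barrier holds: the barrier in electronic energy above the minimum at the reactant end of the path at ωB97M-V/def2-TZVP//B3LYP-D3(BJ)/def2-SVP in the gas phase for the amino member, 76.9 kcal/mol, is higher than that for the hydrogen member, 66.8 kcal/mol. As to its size, the blind forecast of 4.0 kcal/mol for the gap by which the hydrogen member would lie below the other, both barriers taken in electronic energy above the minimum at the reactant end of the path at ωB97M-V/def2-TZVP//B3LYP-D3(BJ)/def2-SVP in the gas phase, came out 6.1 kcal/mol too small. In the calculation, the barrier in electronic energy above the minimum at the reactant end of the path at ωB97M-V/def2-TZVP//B3LYP-D3(BJ)/def2-SVP in the gas phase of the amino member lies 10.1 kcal/mol above that of the hydrogen member.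

The transition states come next, and here the charges are IAO charges and the bond orders are of Wiberg's kind, in the IAO basis, at B3LYP-D3(BJ)/def2-SVP. As for the position along the path, the transition state is central in both members. The two bonds to O9 are covered by one finding: the two members are about the same in the mean share of their change in bond order that the two forming and breaking bonds have made, the charge on O9 and the synchronicity, all at the transition state. The carbon atom that receives the methoxy group is C5, and the charge on C5 at the transition state of the hydrogen member, -0.02 e, is more positive than that at the transition state of the amino member, -0.06 e. For the carbon atom that gives it up, the charge on C1 at the transition state of the hydrogen member, 0.46 e, is more positive than that at the transition state of the amino member, 0.43 e. At the far end of the path, the reaction energy in electronic energy between the minima at the two ends of the path at ωB97M-V/def2-TZVP//B3LYP-D3(BJ)/def2-SVP in the gas phase for the amino member, 37.2 kcal/mol, is higher than that for the hydrogen member, 24.2 kcal/mol. With the geometry's own method the parent shows a barrier for the hydrogen member of 65.0 kcal/mol in electronic energy above the minimum at the reactant end of the path at B3LYP-D3(BJ)/def2-SVP in the gas phase. The substituted ester comes to a barrier for the amino member of 75.6 kcal/mol in electronic energy above the minimum at the reactant end of the path at B3LYP-D3(BJ)/def2-SVP in the gas phase.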